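`C[BH-:7](C)[N+:4](C(F)F)=[C:9](C)C`

Both reactions share the same core: B7 carries two methyl groups and H7 and is bonded to N4, and N4 is doubly bonded to C9, which carries two methyl groups of its own. The difluoromethyl member is drawn as `C[BH-:7](C)[N+:4](C(F)F)=[C:9](C)C>>C[B:7](C)[N:4](C(F)F)[CH:9](C)C`. The methoxymethyl member starts from `COC[N+:4]([BH-:7](C)C)=[C:9](C)C`. In each, H7 leaves B7 and arrives on C9: H7-C9 forms, B7-H7 breaks, and C9-N4 drops to a single bond.

What differs is one group, the one on N4: difluoromethyl in one member, methoxymethyl in the other. N4 is neither the atom that H7 leaves nor the atom that H7 reaches; it stands next to both, bonded to B7 and to C9.

Three things have to be known before anything can be said about this group. Does it touch the barrier at all? Does it alter the transition state, and at which bond? Does it alter where the step ends?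

The barrier needs an energy, and a convention for it. What follows is electronic energy at ωB97M-V/def2-TZVP on geometries from B3LYP-D3(BJ)/def2-SVP in the gas phase, with each barrier counted from the reactant at its lowest located minimum, wherever nothing else is named. Between the two reactions, going from the difluoromethyl member to the methoxymethyl member raises the barrier in electronic energy above the reactant at its lowest located minimum at ωB97M-V/def2-TZVP//B3LYP-D3(BJ)/def2-SVP in the gas phase by 2.4 kcal/mol, from 21.4 kcal/mol to 23.8 kcal/mol.

What has to be known next is where the atoms stand at the saddle point. C9 is bonded to N4 and receives H7, and the bond to ask about is H7-C9. How long is it at the transition state? H7-C9 at the transition state of the difluoromethyl member, 1.97 Å, is longer than that bond at the transition state of the methoxymethyl member, 1.91 Å.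

And B7-H7, the bond that is breaking? How far have the two bonds come, and how evenly? Bond orders are Wiberg bond orders in the IAO basis, at B3LYP-D3(BJ)/def2-SVP. The two members are about the same in the B7-H7 distance, the mean share of their change in bond order that the two forming and breaking bonds have made and the synchronicity, all at the transition state. Where on the path does each saddle point stand? The transition state is early in both members.

Where does each step end, once the former H7 sits on C9? The reaction energy in electronic energy between the reactant and the product, each at its lowest located minimum at ωB97M-V/def2-TZVP//B3LYP-D3(BJ)/def2-SVP in the gas phase for the methoxymethyl member, -32.1 kcal/mol, is higher than that for the difluoromethyl member, -36.4 kcal/mol.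

One check remains. What do the two barriers come to with the method that supplied the geometries? The barrier in electronic energy above the reactant at its lowest located minimum at B3LYP-D3(BJ)/def2-SVP in the gas phase for the methoxymethyl member, 23.9 kcal/mol, is higher than that for the difluoromethyl member, 20.7 kcal/mol.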